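Two bonds have to be made on the way across `CC(=O)c1cccc([C:9]#[N+:5][S-:3])c1.C[CH:6]=[CH2:1]>>CC(=O)c1cccc([C:9]2=[N:5][S:3][C@H:6](C)[CH2:1]2)c1`: C9-C1 and S3-C6. Nothing is cut outright in the drawing: C9-N5 drops to a double bond, and C1-C6 drops to a single bond. On the left, C9 is the carbon of the triple bond to N5. N5 carries the formal positive charge, and S3, at the end of that chain, carries the formal negative charge. C9 stands on a benzene ring with an acetyl group meta to it, and neither the ring nor the acetyl group has a bond on the list of changes. In the alkene, C6 bears the methyl group and C1 is the methylene end. On the right, C9 is bonded to that methylene end and S3 to the methyl-bearing carbon, so C9, N5, S3, C6 and C1 make a five-membered ring, and the formal charges are gone.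

The step drawn here, read from left to right, is a 1,3-dipolar cycloaddition of a nitrile sulfide to an alkene.

The saddle point of this step and the minima on both sides were optimised at B3LYP-D3(BJ)/def2-SVP in the gas phase, and that is the geometry's own level. Every other level enters as a single point on those structures. How high is the barrier at each level? What does each level do to the number from the geometry's own level? And where does each level place the product ring relative to the separated molecules?

Unless something else is named, an energy here is an electronic energy at B3LYP-D3(BJ)/def2-SVP in the gas phase, and a barrier is counted from the separated molecules.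

The shifts come first, beginning with the two levels that keep the name of the functional and change the basis set. Going from B3LYP-D3(BJ)/def2-SVP to B3LYP-D3(BJ)/6-31G(d)//B3LYP-D3(BJ)/def2-SVP, in electronic energy in the gas phase, moves the barrier, counted from the separated molecules, by 0.1 kcal/mol, which counts as about the same. The second basis set comes next: going from B3LYP-D3(BJ)/def2-SVP to B3LYP-D3(BJ)/def2-TZVP//B3LYP-D3(BJ)/def2-SVP, in electronic energy in the gas phase, raises the barrier, counted from the separated molecules, by 2.4 kcal/mol. The two remaining levels carry other functionals. For the first of them, going from B3LYP-D3(BJ)/def2-SVP to PBE0-D3(BJ)/def2-TZVP//B3LYP-D3(BJ)/def2-SVP, in electronic energy in the gas phase, raises the barrier, counted from the separated molecules, by 1.3 kcal/mol. For the other, going from B3LYP-D3(BJ)/def2-SVP to ωB97X-D/def2-TZVP//B3LYP-D3(BJ)/def2-SVP, in electronic energy in the gas phase, raises the barrier, counted from the separated molecules, by 6.1 kcal/mol.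

Now the barriers themselves, taken in that order of levels. Keeping the structures of the saddle point and of the minima on both sides as B3LYP-D3(BJ)/def2-SVP gave them, the barrier in electronic energy above the separated molecules in the gas phase is 4.5 kcal/mol at B3LYP-D3(BJ)/def2-SVP, 4.6 kcal/mol at B3LYP-D3(BJ)/6-31G(d), 6.9 kcal/mol at B3LYP-D3(BJ)/def2-TZVP, 5.8 kcal/mol at PBE0-D3(BJ)/def2-TZVP and 10.6 kcal/mol at ωB97X-D/def2-TZVP.

The other end of the step is the ring drawn on the right, with C9-C1 and S3-C6 in place. At the geometry's own level, the calculation arrives at a reaction energy of -46.6 kcal/mol in electronic energy between the separate, relaxed molecules of the two sides at B3LYP-D3(BJ)/def2-SVP in the gas phase. The first change of basis set brings a reaction energy of -47.4 kcal/mol in electronic energy between the separate, relaxed molecules of the two sides at B3LYP-D3(BJ)/6-31G(d)//B3LYP-D3(BJ)/def2-SVP in the gas phase. The second brings a reaction energy of -43.0 kcal/mol in electronic energy between the separate, relaxed molecules of the two sides at B3LYP-D3(BJ)/def2-TZVP//B3LYP-D3(BJ)/def2-SVP in the gas phase. Of the two remaining levels, the first yields a reaction energy of -54.1 kcal/mol in electronic energy between the separate, relaxed molecules of the two sides at PBE0-D3(BJ)/def2-TZVP//B3LYP-D3(BJ)/def2-SVP in the gas phase. The other yields a reaction energy of -50.8 kcal/mol in electronic energy between the separate, relaxed molecules of the two sides at ωB97X-D/def2-TZVP//B3LYP-D3(BJ)/def2-SVP in the gas phase.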